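`N[C:4]1(O)[C:3](=O)[O:2][CH2:8]1`

An amino group and a hydroxyl group share C4, and C3 next to it carries a carbonyl oxygen, in the step `N[C:4]1(O)[C:3](=O)[O:2][CH2:8]1>>N[C:4](O)=[CH2:8].O=[C:3]=[O:2]`. A class here gathers steps in which the same bonds change; in this step a carbon-carbon bond breaks, a carbon-oxygen bond breaks, a carbon-carbon single bond becomes a double bond and a carbon-oxygen single bond becomes a double bond; its fellow members are steps that start from one molecule, from two public data sets, recomputed here. The class takes in which changing bonds share an atom and leaves out all else in a structure; in size the members go up to 9 non-hydrogen atoms. The starting molecule is a lactone with a four-membered ring, and the ring runs C4, C3, O2, C8 and back to C4. C3 is the lactone carbonyl carbon, bonded to the ring oxygen O2. C8 is a methylene carbon between O2 and C4. C4 bears no hydrogen: its four bonds go to the nitrogen of the amino group, the oxygen of the hydroxyl group, C3 and C8. In the step, two bonds of the ring break, C4-C3 and C8-O2, and these two lie opposite each other in the ring. The molecule comes apart into two fragments. C4-C8 rises to a double bond, and one fragment is an enol: C4 now bears the amino group and the hydroxyl group on a carbon-carbon double bond, with a methylene end at C8. C3-O2 rises to a double bond, and C3, now with a double bond to each of its two oxygens, leaves as carbon dioxide. The geometries come from B3LYP-D3(BJ)/def2-SVP; the barriers, electronic energies in the gas phase, count from the minimum at the reactant end of the path. 45.3 kcal/mol at M06-2X/def2-TZVP, 44.2 kcal/mol at ωB97M-V/def2-TZVP: this step's barrier moves by -1.1 kcal/mol between the two. That move has a median of -0.9 kcal/mol in its class (99 steps computed alike) and runs from -1.5 kcal/mol to +0.7 kcal/mol in eight of ten: this step lies inside that span. A median move of -0.9 kcal/mol is less than the scatter around it: the allowance counts for more than the median; for a next step computed alike expect the barrier at ωB97M-V/def2-TZVP within 1.6 kcal/mol of its barrier at M06-2X/def2-TZVP plus the class's median: in the class itself that held for eight of ten or more of the steps. Left as it stands, this step's 45.3 kcal/mol at M06-2X/def2-TZVP lies 1.1 kcal/mol from its barrier at ωB97M-V/def2-TZVP; once the median is added the distance is 0.2 kcal/mol (the sum: 44.4 kcal/mol): within the allowance. This step is itself among the 99 steps counted.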